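`C[C:4]([CH3:6])=[C:3](C)[N-:5][N+:7]#[C:10]c1cc(F)cc(F)c1`

Which groups sit at the reacting atoms? C6 is a methyl carbon bearing H6, and C10 carries a phenyl ring with fluorine at both meta positions, in the step drawn as `C[C:4]([CH3:6])=[C:3](C)[N-:5][N+:7]#[C:10]c1cc(F)cc(F)c1>>C[C:4](=[CH2:6])/[C:3](C)=[N:5]\[N:7]=[CH:10]\c1cc(F)cc(F)c1`.

The step drawn here, read from left to right, is a [1,6] shift of hydrogen from a methyl group, cis to the dipole on the far carbon of the vinyl group, to the nitrile carbon of an N-vinyl nitrile imine, giving an azine.

This shift is one of two rival steps of this nitrile imine, and this calculation does not show it to beat the other, ring closure to a 4H-pyrazole.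

What is the molecule on the left? Its formal charges stand side by side: N5 is negative and N7 is positive, and N7 is triply bonded to C10. C6 hangs on C4, which carries another methyl group and is doubly bonded to C3. C3 bears a methyl group of its own and N5. Counted along the chain, C6, C4, C3, N5, N7 and C10 make six atoms, with the hydrogen at one end and the aryl-bearing carbon at the other.

What is the molecule on the right? The azine carries no formal charges. C10 bears a hydrogen beside its ring, and C6 has become a methylene end on C4.

Which bonds are new and which are gone? H6-C10 is the new bond, and H6-C6 is lost: H6 passes from C6 to C10. Along the chain, C6-C4 rises to a double bond and C4-C3 drops to a single bond. C3-N5 rises to a double bond. N7-C10, triple on the left, is double on the right.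

One set of geometries, optimised at B3LYP-D3(BJ)/def2-SVP, serves both levels; a reaction energy is the difference between the reactant and the product, each at its lowest located minimum; the energies are electronic, in the gas phase.

At M06-2X/def2-TZVP this step's reaction energy is -25.3 kcal/mol; at ωB97M-V/def2-TZVP it is -30.4 kcal/mol; the shift is -5.1 kcal/mol.

Within the class, over 99 counted steps, the shift has a median of -3.7 kcal/mol, eight of ten from -5.1 kcal/mol to -2.9 kcal/mol; this step is among those counted and lies at the lower end of that span.

Given a further step of the class, the estimate of the reaction energy at ωB97M-V/def2-TZVP is the value at M06-2X/def2-TZVP less 3.7 kcal/mol, usually to within 1.4 kcal/mol, that span's farthest reach from its median; what the margin covers is the shift's spread among the counted steps, not the error of either level.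

Applied to this step, the rule turns -25.3 kcal/mol into -29.0 kcal/mol (less 3.7 kcal/mol), where ωB97M-V/def2-TZVP gives -30.4 kcal/mol; the difference, 1.4 kcal/mol, is inside the margin; the rule aside, 5.1 kcal/mol separates the value at M06-2X/def2-TZVP from the value at ωB97M-V/def2-TZVP.

How often such an estimate holds was counted on some computed cases of the class; for further cases it may hold less often.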